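`Cl[C:1]#[N+:2][N-:7]c1ccccc1.Clc1ccc([C:8]#[CH:4])cc1>>Clc1ccc(-[c:8]2[n:7](-c3ccccc3)[n:2][c:1](Cl)[cH:4]2)cc1`

`Cl[C:1]#[N+:2][N-:7]c1ccccc1.COC(OC)[C:8]#[CH:4]>>COC(OC)[c:8]1[n:7](-c2ccccc2)[n:2][c:1](Cl)[cH:4]1`

The two reactions shown share their class: either one, taken from left to right as drawn, is a 1,3-dipolar cycloaddition of a nitrile imine to an alkyne.

One group is all that separates the two structures: on alkyne carbon C8, the 4-chlorophenyl member carries a 4-chlorophenyl ring and the dimethoxymethyl member a dimethoxymethyl group, one carbon bearing a hydrogen and two methoxy groups. On the left-hand side of each reaction stand two molecules. One is the same in both members: the nitrile imine, a chain of C1, N2 and N7, with chlorine on C1 and a phenyl ring on N7, a triple bond C1-N2, a single bond N2-N7, a formal plus charge on N2 and a formal minus charge on N7. The other is a terminal alkyne with the triple bond C4-C8, hydrogen on C4 and the varied group on C8. On the right-hand side of each stands one molecule, a five-membered ring of C1, N2, N7, C8 and C4. For both members the right-hand side has two bonds that the left-hand side has not: C1-C4 forms, and N7-C8 forms; these close the ring. No bond between the labelled atoms is gone outright. C1-N2 and C4-C8, triple on the left, are ring bonds on the right, and the formal charges are gone. The varied group stands directly on an atom whose bonds change. On the left it is on C8 of the alkyne; on the right C8 is a ring atom, bonded to N7 and C4, and the group is on it still.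

The same structures, those optimised at B3LYP-D3(BJ)/def2-SVP, are used at both levels; gas phase and electronic energy are common to the four reaction energies; a difference of 1.0 kcal/mol or less is too close to call; above that, the lower reaction energy is the more negative or less positive one; a reaction energy is, for both members, the difference between the separate, relaxed molecules of the two sides, left-hand side subtracted from right-hand side. At B3LYP-D3(BJ)/def2-SVP, -111.7 kcal/mol is computed as the reaction energy of the 4-chlorophenyl member, -115.6 kcal/mol as that of the dimethoxymethyl member: the dimethoxymethyl member is lower in reaction energy by 3.9 kcal/mol. At B3LYP-D3(BJ)/def2-TZVP the reaction energy of the 4-chlorophenyl member is -104.0 kcal/mol and that of the dimethoxymethyl member -106.7 kcal/mol; the difference comes to 2.7 kcal/mol, and the lower value belongs to the dimethoxymethyl member. The difference, the dimethoxymethyl member's reaction energy less the 4-chlorophenyl member's, is what a formal exchange would cost or give: the dimethoxymethyl member's reaction forwards together with the 4-chlorophenyl member's backwards. The 4-chlorophenyl member's reaction energy shifts by +7.7 kcal/mol between B3LYP-D3(BJ)/def2-SVP and B3LYP-D3(BJ)/def2-TZVP; the dimethoxymethyl member's shifts by +8.9 kcal/mol; that takes the difference from -3.9 kcal/mol to -2.7 kcal/mol: a change of 1.2 kcal/mol. The count for this class covers 114 pairs built from 136 reactions: a pair's difference changes by a median of 0.5 kcal/mol, against 8.6 kcal/mol for a reaction energy alone, both as sizes; in eight pairs out of ten the change is 0.9 kcal/mol or less; a lower member can be named at B3LYP-D3(BJ)/def2-SVP in 87 pairs: at B3LYP-D3(BJ)/def2-TZVP the same member is lower in 85, the other in none, and the call is too close in 2; this pair is part of that count. In the case of one more pair from this class, take the difference at B3LYP-D3(BJ)/def2-TZVP to be its value at B3LYP-D3(BJ)/def2-SVP: within 0.9 kcal/mol of that value eight times out of ten; the ranking is kept in 85 of 87 ranked pairs; for a single reaction energy the median shift is 8.6 kcal/mol, two times the difference's 0.5 kcal/mol or more; the counts compare one setting with the other and give no verdict on either level. In this pair the difference changes by 1.2 kcal/mol, outside the rule's 0.9 kcal/mol; and the dimethoxymethyl member keeps the lower reaction energy from B3LYP-D3(BJ)/def2-SVP to B3LYP-D3(BJ)/def2-TZVP.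

How often such an estimate holds was counted on some computed cases of the class; for further cases it may hold less often.

With the geometries unchanged, a better level, ωB97M-V/def2-TZVP, gives reaction energies of -116.1 kcal/mol for the 4-chlorophenyl member and -118.6 kcal/mol for the dimethoxymethyl member.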